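Can you walk me through how these two molecules become a ring?

Gladly, and we will take it slowly. Let us start at the reactant end, with the reaction as drawn: `Fc1ccc([C:9]#[N+:4][CH2-:6])cc1.C[Se][CH:2]=[CH2:5]>>C[Se][C@H:2]1[CH2:6][N:4]=[C:9](c2ccc(F)cc2)[CH2:5]1`. As drawn, from left to right, this step is a 1,3-dipolar cycloaddition of a nitrile ylide to an alkene.

Read the left-hand reactant one atom at a time. C9 carries the fluorophenyl ring, with the fluorine para to C9, and C9 has a triple bond to N4. N4 bears a formal positive charge and is also bonded to C6. C6 is a methylene end with a formal negative charge. The other reactant is `[CH2:5]=[CH:2][Se]C`. Its C2 carries a selenium atom with a methyl group on it, and a double bond joins C2 to the terminal carbon C5.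

Now compare the right-hand side. Two bonds form: C9-C5 and C6-C2. C5-C2 drops to a single bond. C2 keeps its selenium group and now has C6 and C5 as neighbours. C9 keeps the fluorophenyl ring and stands in a double bond to N4. As drawn, neither N4 nor C6 carries a formal charge any more. Go round the new ring and you meet C2, C6, N4, C9 and C5, then C2 again. The drawn product holds a five-membered ring with one nitrogen atom in it.

Before we walk along the path, two conventions. Here the level is B3LYP-D3(BJ)/def2-SVP in the gas phase, energies are told in electronic energy and a barrier is measured from the complex of the two partners, save where something else is named. By bond order is meant the Wiberg bond order in the IAO basis.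

Now keep your eye on the two pairs of atoms that are to be joined, C9 with C5 and C6 with C2. 24% into the stretch of the path in which the bonds change, the electronic energy at B3LYP-D3(BJ)/def2-SVP in the gas phase stands at 9.9 kcal/mol above the complex of the two partners; C9-C5 is 2.58 Å long (bond order 0.12), C6-C2 is 2.83 Å long (0.09).

Where does the transition state lie? The transition state is reached at 43% of the stretch of the path in which the bonds change. How high does it stand? The calculation gives a barrier of 11.8 kcal/mol in electronic energy above the complex of the two partners at B3LYP-D3(BJ)/def2-SVP in the gas phase. Beside it stands a barrier of 12.9 kcal/mol in electronic energy above the complex of the two partners at ωB97M-V/def2-TZVP//B3LYP-D3(BJ)/def2-SVP in the gas phase. How far have the two forming bonds come at that point? The two forming bonds have made 24% of their change in bond order at the transition state, on average: by that measure (under 40% early, over 60% late) it is early; where it lies on the way, in per cent of the stretch, is another measure.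

The path has a single stage. Beyond the transition state, look at the same two pairs of atoms, C9 with C5 and C6 with C2. 74% into the stretch of the path in which the bonds change, the electronic energy at B3LYP-D3(BJ)/def2-SVP in the gas phase stands at 8.9 kcal/mol below the complex of the two partners; C9-C5 is 2.03 Å long (bond order 0.73), C6-C2 is 2.04 Å long (0.73). The path goes on beyond the point at 74% of that stretch: the energy there is still 56.5 kcal/mol above the minimum at the product end of the path. The step as a whole has a reaction energy that comes to -65.4 kcal/mol in electronic energy between the minima at the two ends of the path at B3LYP-D3(BJ)/def2-SVP in the gas phase. With the geometries unchanged, a better level, ωB97M-V/def2-TZVP, gives this step a reaction energy of -73.0 kcal/mol.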